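`[CH:4]#[N+:2][CH2-:8].COC[C:1]#[CH:6]>>COC[C:1]1=[CH:6][CH:4]=[N:2][CH2:8]1`

`[CH:4]#[N+:2][CH2-:8].CC(C)(C)[C:1]#[CH:6]>>CC(C)(C)[C:1]1=[CH:6][CH:4]=[N:2][CH2:8]1`

One class holds both reactions shown: taken from left to right as drawn, either one is a 1,3-dipolar cycloaddition of a nitrile ylide to an alkyne.

The methoxymethyl member and the tert-butyl member share the same nitrile ylide on the left-hand side, with its terminal carbon C4 triply bonded to N2 and its methylene end C8 attached to N2. Beside it stands a terminal alkyne, with its triple bond between C1 and C6. The right-hand side of each reaction is one molecule with a single five-membered ring. Its ring atoms run C1, C6, C4, N2, C8. The bonds C4-C6 and C8-C1 form. C6-C1, triple on the left-hand side, is double on the right-hand side. The carbon-nitrogen triple bond of the ylide is also double there, and the formal charges on N2 and C8 are gone. No bond between two atoms is lost. The one group changed is the substituent on C1: the methoxymethyl group in the methoxymethyl member, the tert-butyl group in the tert-butyl member. On both sides it sits directly on C1, an atom whose bonds change.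

The reaction energies compared are electronic ones, from the single level B3LYP-D3(BJ)/def2-SVP; lower means more negative or less positive, and a lower member is named only where the two differ by more than 1.0 kcal/mol; right-hand side less left-hand side, taken between the separate, relaxed molecules of the two sides: that is either member's reaction energy; reactants and products keep their gas-phase structures, and the solvent model is applied to these in a single-point calculation. The methoxymethyl member has a reaction energy of -94.3 kcal/mol in the gas phase, the tert-butyl member one of -92.1 kcal/mol; the methoxymethyl member's reaction energy is the lower of the two, by 2.2 kcal/mol. In a conductor-like polarizable continuum model of acetonitrile the methoxymethyl member shows a reaction energy of -93.1 kcal/mol, the tert-butyl member one of -91.2 kcal/mol, so that the methoxymethyl member lies 1.9 kcal/mol lower. The difference, the tert-butyl member's reaction energy less the methoxymethyl member's, is itself a reaction energy: that of a formal exchange, the tert-butyl member's reaction run forwards and the methoxymethyl member's run backwards. As the medium changes, the methoxymethyl member's reaction energy shifts by +1.2 kcal/mol, the tert-butyl member's by +0.9 kcal/mol: the difference goes from +2.2 kcal/mol to +1.9 kcal/mol, a change of 0.3 kcal/mol. For 330 counted pairs from 305 reactions of the class, a reaction energy shifts by 1.0 kcal/mol in the median, a difference by 0.3 kcal/mol (sizes only); eight in ten differences change by 0.6 kcal/mol at most; for the 193 pairs that can be ranked in the gas phase, the ranking in the conductor-like model of acetonitrile is the same in 177, reversed in none and too close to call in 16; this pair was itself counted for the class. On a further pair from this class, the difference in the gas phase serves as the estimate in the conductor-like model of acetonitrile, to within 0.6 kcal/mol eight times out of ten; in 177 of the 193 ranked pairs the lower member stays the same; one reaction energy alone shifts by 1.0 kcal/mol in the median, at least double the 0.3 kcal/mol of a difference; whether the continuum model is right in itself, these counts do not say. This pair: a change of 0.3 kcal/mol in the difference, within the 0.6 kcal/mol that covers eight pairs in ten; and the methoxymethyl member keeps the lower reaction energy from the gas phase to the conductor-like model of acetonitrile.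

How often such an estimate holds was counted on some computed cases of the class; for further cases it may hold less often.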